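Notes to self on the ethyl shift in `CCON=C=N`. What the forecaster could see: the two drawn structures, the bonds that change, the method and the medium. What it could not see: any number from the calculation.

The labelled reaction is `C[CH2:9][O:7][N:8]=[C:6]=N>>C[CH2:9][N:8]([C:6]#[NH+])[O-:7]`. In the reactant the methylene carbon C9 is bonded to O7, O7 is bonded to N8, and N8 is drawn with a double bond to C6. In the product `C[CH2:9][N:8]([O-:7])[C:6]#[NH+]` C9 is bonded to N8, and O7 carries a formal negative charge. Between the two pictures C9-N8 forms and C9-O7 breaks. C9, O7 and N8 make a ring of three atoms at the saddle point.

Now the forecast. The forecaster reasoned that an alkyl group moving between neighbouring heteroatoms should be costly. It reasoned that the migrating carbon would have to be partly bonded to both O7 and N8 at once. It thought that a primary carbon would give poor support to such bridging, and it thought that the nitrogen-oxygen bond would not break to compensate. From this the forecaster expected a high barrier. The forecaster argued that a charge-separated product should be poorly stabilised without a surrounding medium, so it expected the product to lie above the reactant. On that ground the forecaster expected a late transition state. It expected the forming bond to be the shorter of the two changing bonds there.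

Next, the calculated picture, geometry before energy. The saddle point shows C9-N8 at 1.91 Å and C9-O7 at 2.03 Å at the transition state. A word on the bookkeeping for bond orders: the bond orders are of Wiberg's kind, in the IAO basis and the charges are IAO charges, at B3LYP-D3(BJ)/def2-SVP on the data set's geometries. The three-membered arrangement has a C9-N8 bond order of 0.39 at the transition state and a C9-O7 bond order of 0.32. On how far each has come: C9-N8 has made 43% of its change in bond order, and C9-O7 has made 71% of its change in bond order. On the two compared: at the transition state, C9-O7 is further along than C9-N8. As an average, the two forming and breaking bonds have made 57% of their change in bond order on average at the transition state. The neighbouring bond to the cumulated carbon has an N8-C6 bond order of 1.82. The charges I want to keep in mind are O7 with a charge of -0.51 e, C9 with a charge of 0.02 e and N8 with a charge of -0.08 e.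

For the energies, the convention: barriers are counted from the reactant as the data set optimised it on its own; unless something else is named they are given in electronic energy, in the gas phase, at B3LYP-D3/TZVP. The saddle point and the energies, at B3LYP-D3/TZVP, come from the RGD1 data set, which assigned the saddle point to this reaction with a trained classifier and reports no path followed from it at a DFT level; ours, on the data set's geometries, are the bond orders and charges, at B3LYP-D3(BJ)/def2-SVP. The calculation gives a barrier of 74.9 kcal/mol in electronic energy at B3LYP-D3/TZVP in the gas phase (above the reactant as the data set optimised it on its own). Between the two sides it gives a reaction energy of 19.9 kcal/mol in electronic energy at B3LYP-D3/TZVP in the gas phase (between the molecules of the two sides, each as the data set optimised it on its own). For the way back it gives a 55.1 kcal/mol reverse barrier in electronic energy at B3LYP-D3/TZVP in the gas phase (above the product as the data set optimised it on its own).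

Verdicts, item by item. On the forming bond: the blind forecast of 1.90 Å for C9-N8 at the transition state is 0.01 Å shorter than the calculated value and counts as a hit. On the breaking bond: the forecast of 2.05 Å for C9-O7 is 0.02 Å longer than the calculated value and counts as a hit. On the position of the saddle point: the blind forecast that the transition state would be late does not hold: the transition state is central. On the barrier: the blind forecast of 45.0 kcal/mol for the barrier in electronic energy at B3LYP-D3/TZVP in the gas phase (above the reactant as the data set optimised it on its own) lies 29.9 kcal/mol under the calculated value.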